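Think about what the forecaster had to work with. It saw the structures, the bonds that change, the level, the medium and the question asked, and it saw no number of the calculation. You start from the same place, so look at the drawing with me: `C[C:2](C(F)(F)F)=[CH2:10].FC(F)(F)[C:7](=[O:9])[O:1][OH:8]>>C[C@:2]1(C(F)(F)F)[CH2:10][O:8]1.FC(F)(F)[C:7]([OH:9])=[O:1]`. The step drawn here, read from left to right, is an epoxidation of an alkene by a peracid (the Prilezhaev reaction). Partner A is `[CH2:10]=[C:2](C)C(F)(F)F`, which bears C2 and C10, and partner B is `[O:9]=[C:7]([O:1][OH:8])C(F)(F)F`, which bears O1, H8, C7, O8 and O9.

What can you read off? In partner B, O8 carries H8 and is bonded to O1. O1 is bonded to C7, and C7 also carries O9 as a carbonyl oxygen and a trifluoromethyl group. In partner A, C2 bears a methyl group and a trifluoromethyl group and is double-bonded to C10, a methylene end. What has to change? C10-O8 and C2-O8 form, O8-O1 breaks, O8-H8 breaks and H8-O9 forms. Count the ring in the product on the right: two carbons and one oxygen, a three-membered ring.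

What did the forecaster make of all this? The forecaster reasoned that the trifluoromethyl group on C2 would drain electron density from the double bond and make it a poor nucleophile toward O8. It reasoned that the methyl group on C2 would only partly compensate. That should raise the barrier and push the transition state later, with more cleavage of O8-O1. The forecaster argued that the trifluoromethyl group on partner B would make O8 more electrophilic and the departing fragment a better leaving group. That should lower the barrier and partly offset the deactivated alkene. The forecaster expected a large entropic penalty for bringing two molecules into a tight cyclic arrangement. It concluded that the barrier would land at a value set by this balance.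

And the proton? The forecaster thought that H8 would stay essentially on O8 at the transition state. It expected O8-H8 to be only slightly stretched, with the proton scarcely started on its move toward O9. It guessed a distance for H8-O9 to go with that. The forecaster concluded that a late oxygen transfer and an early proton transfer would balance in a central transition state.

Now to the calculation. How high is the climb? The level is ωB97M-V/def2-TZVP//B3LYP-D3(BJ)/def2-SVP in the gas phase and the energies are given in free energy (harmonic, 1 atm), unless something else is named; a barrier is counted from the separated molecules. With the saddle point and the minima on both sides kept as optimised at B3LYP-D3(BJ)/def2-SVP, the barrier in free energy (harmonic, 1 atm) above the separated molecules in the gas phase comes to 21.6 kcal/mol at B3LYP-D3(BJ)/def2-SVP, 23.6 kcal/mol at B3LYP-D3(BJ)/def2-TZVP, 29.9 kcal/mol at ωB97X-D/6-311+G(d,p), 33.1 kcal/mol at ωB97X-D/def2-TZVP and 32.7 kcal/mol at ωB97M-V/def2-TZVP. The blind forecast of 28.0 kcal/mol for the barrier in free energy (harmonic, 1 atm) above the separated molecules at ωB97M-V/def2-TZVP//B3LYP-D3(BJ)/def2-SVP in the gas phase was 4.7 kcal/mol too low.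

And the whole step, from one side of the arrow to the other? It comes out with a reaction energy in free energy (harmonic, 1 atm) between the separate, relaxed molecules of the two sides at ωB97M-V/def2-TZVP//B3LYP-D3(BJ)/def2-SVP in the gas phase that comes to -50.9 kcal/mol.

Now split the barrier between the two partners. The 1.9 kcal/mol of electronic energy to distort partner A, the 26.6 kcal/mol of electronic energy to distort partner B and the electronic interaction energy of -17.8 kcal/mol between them add up to the barrier of 10.7 kcal/mol in electronic energy above the separated molecules at B3LYP-D3(BJ)/def2-SVP in the gas phase.

Next, the geometry, and you can begin with the proton. The path opens with O8-H8 at 0.99 Å at the reactant end of the path and comes to O8-H8 at 1.01 Å at the transition state. The forecast of 1.02 Å for O8-H8 was 0.01 Å too long, which counts as a hit. What about the receiving oxygen? The optimised structure has H8-O9 at 1.66 Å. The forecast of 1.65 Å for H8-O9 was 0.01 Å too short, which counts as a hit.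

Now the remaining bonds. For the oxygen-oxygen bond, the reactant side has O8-O1 at 1.43 Å at the reactant end of the path, and the transition state has O8-O1 at 1.84 Å at the transition state. Here the two new carbon-oxygen contacts stand at C10-O8 at 2.08 Å and C2-O8 at 2.04 Å.

Lengths alone leave one question open: how far has each bond come? By bond order is meant the Wiberg bond order in the IAO basis, by charge the IAO charge, at B3LYP-D3(BJ)/def2-SVP. Between the partners, partner A has given up 0.33 e of charge at the transition state, and partner B has taken up 0.33 e of charge at the transition state. On the carbon side, C10-O8 has covered 35% of the way to its product bond order at the transition state, and C2-O8 has covered 32% of the way to its product bond order. Across the oxygen-oxygen bond, O8-O1 has covered 48% of the way to its product bond order. On the proton's route, H8-O9 has covered 12% of the way to its product bond order, and O8-H8 has covered 11% of the way to its product bond order. The several forming and breaking bonds have made 27% of their change in bond order on average. The blind forecast that the transition state would be central does not hold: the saddle point is early.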